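I start with what is drawn. The reaction is `CC(C)/[CH:4]=[S+:9]/[O-:3].C[C:1](C)=[CH:8]OC(F)(F)F>>CC(C)[C@@H:4]1[S:9][O:3][C:1](C)(C)[C@@H:8]1OC(F)(F)F`. C4 carries an isopropyl group and one hydrogen. It is double-bonded to S9, and S9 bears O3, with a positive charge on sulfur and a negative charge on oxygen. C1 carries two methyl groups. C8 carries one hydrogen and the trifluoromethoxy group. C1 and C8 share the double bond of the alkene. Two bonds form: C4-C8 and O3-C1. C4-S9 drops to a single bond. C8-C1 drops to a single bond. The product has a five-membered ring of C4, S9, O3, C1 and C8.

The step drawn here, read from left to right, is a 1,3-dipolar cycloaddition of a sulfine (a thiocarbonyl oxide) to an alkene.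

What can the structures alone suggest? The forecaster reasoned that the trifluoromethyl group would drain the donor strength of the ether oxygen. It reasoned that the isopropyl group and the two methyls would add to the cost of the forming bonds. The forecaster thought that the sulfine would still be a soft and polarizable dipole. It concluded that the step should stay accessible. For the reaction energy, the forecaster reasoned that two strong sigma bonds should replace the pi bond of the alkene and the weak pi character of the sulfine. It expected a fragile sulfur-oxygen single bond in the ring to pay some of that back. The forecaster expected a clear net release of energy of no dramatic size.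

Now I need a number for the climb. The level is ωB97M-V/def2-TZVP//B3LYP-D3(BJ)/def2-SVP in the gas phase and the energies are given in electronic energy, unless something else is named; a barrier is counted from the separated molecules. For the saddle point the calculation gives a barrier of 17.8 kcal/mol in electronic energy above the separated molecules at ωB97M-V/def2-TZVP//B3LYP-D3(BJ)/def2-SVP in the gas phase. The blind forecast of 18.0 kcal/mol for the barrier in electronic energy above the separated molecules at ωB97M-V/def2-TZVP//B3LYP-D3(BJ)/def2-SVP in the gas phase came out 0.2 kcal/mol too high, which counts as a hit.

I commit to that zero, and then I test it. From the complex I get a barrier of 23.9 kcal/mol in electronic energy above the complex of the two partners at ωB97M-V/def2-TZVP//B3LYP-D3(BJ)/def2-SVP in the gas phase.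

Next I check the gap between the two zeros at the geometry's own level. Counted from the complex of the two partners the barrier in electronic energy at B3LYP-D3(BJ)/def2-SVP in the gas phase is 10.5 kcal/mol higher than counted from the separated molecules. One caution: in a basis of this size each partner borrows the other's basis functions once the two are close, which lowers the complex and the transition state by a few kcal/mol against the separated molecules (basis-set superposition).

Now I keep the geometries and change the level. Side by side, with the saddle point and the minima on both sides kept as optimised at B3LYP-D3(BJ)/def2-SVP, the barrier in electronic energy above the separated molecules in the gas phase comes to 6.6 kcal/mol at B3LYP-D3(BJ)/def2-SVP, 19.0 kcal/mol at B3LYP/6-31G(d), 14.7 kcal/mol at ωB97X-D/6-311+G(d,p), 21.6 kcal/mol at ωB97X-D/def2-TZVP and 17.8 kcal/mol at ωB97M-V/def2-TZVP. I take each shift against the geometry's own level. Going from B3LYP-D3(BJ)/def2-SVP to B3LYP/6-31G(d)//B3LYP-D3(BJ)/def2-SVP, in electronic energy in the gas phase, raises the barrier, counted from the separated molecules, by 12.4 kcal/mol. For the next one, going from B3LYP-D3(BJ)/def2-SVP to ωB97X-D/6-311+G(d,p)//B3LYP-D3(BJ)/def2-SVP, in electronic energy in the gas phase, raises the barrier, counted from the separated molecules, by 8.1 kcal/mol. The third is this: going from B3LYP-D3(BJ)/def2-SVP to ωB97X-D/def2-TZVP//B3LYP-D3(BJ)/def2-SVP, in electronic energy in the gas phase, raises the barrier, counted from the separated molecules, by 15.0 kcal/mol.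

Solvent comes last. Going from the gas phase to a conductor-like polarizable continuum model of acetonitrile at B3LYP-D3(BJ)/def2-SVP, in electronic energy, raises the barrier, counted from the separated molecules, by 2.5 kcal/mol, and going from the gas phase to the SMD (solvation model based on density) continuum model of acetonitrile at B3LYP-D3(BJ)/def2-SVP, in electronic energy, raises the barrier, counted from the separated molecules, by 2.2 kcal/mol. I move to the second solvent. Going from the gas phase to a conductor-like polarizable continuum model of toluene at B3LYP-D3(BJ)/def2-SVP, in electronic energy, raises the barrier, counted from the separated molecules, by 1.4 kcal/mol, and going from the gas phase to the SMD (solvation model based on density) continuum model of toluene at B3LYP-D3(BJ)/def2-SVP, in electronic energy, raises the barrier, counted from the separated molecules, by 1.9 kcal/mol.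

Now I follow the step to its end. The calculation holds a reaction energy in electronic energy between the separate, relaxed molecules of the two sides at ωB97M-V/def2-TZVP//B3LYP-D3(BJ)/def2-SVP in the gas phase that comes to -36.7 kcal/mol. The blind forecast of -27.0 kcal/mol for the reaction energy in electronic energy between the separate, relaxed molecules of the two sides at ωB97M-V/def2-TZVP//B3LYP-D3(BJ)/def2-SVP in the gas phase came out 9.7 kcal/mol too high. The path itself has a reaction energy in electronic energy between the minima at the two ends of the path at ωB97M-V/def2-TZVP//B3LYP-D3(BJ)/def2-SVP in the gas phase that comes to -29.1 kcal/mol. The geometry's own level has a reaction energy in electronic energy between the minima at the two ends of the path at B3LYP-D3(BJ)/def2-SVP in the gas phase that comes to -33.1 kcal/mol.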